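`C[Si](C)(C)[C@H:7]1[CH:4]=[CH:9][O:2]1>>C[Si](C)(C)/[CH:7]=[CH:4]/[CH:9]=[O:2]`

`c1ccc([C@H:7]2[CH:4]=[CH:9][O:2]2)nc1>>c1ccc(/[CH:7]=[CH:4]/[CH:9]=[O:2])nc1`

As drawn, from left to right, either reaction is a four-electron ring opening of a 2H-oxete.

One group separates the two structures, and it stands on C7: the trimethylsilyl member has a silicon bearing three methyl groups there, and the 2-pyridyl member has a pyridine ring, joined through the ring carbon next to the ring nitrogen. Each starting molecule is a four-membered ring of three carbons and one oxygen, with a carbon-carbon double bond in the ring. Going round that ring, C7 carries one hydrogen and the group and is bonded to C4 and O2, C4 is double-bonded to C9, and C9 is bonded to O2. The bond changes are the same in both reactions. O2-C7 breaks, and no new bond joins two separate atoms, so the ring opens into a chain. O2-C9 rises to a double bond, C4-C7 rises to a double bond, and C9-C4 drops to a single bond. The changed group sits directly on a reacting atom: C7 is one end of the bond that breaks. Each product is an open-chain aldehyde, with C9 as the aldehyde carbon, O2 as its oxygen, and the group on C7 at the other end of a trans double bond.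

A gap is called only where it is larger than 1.0 kcal/mol; either member's barrier starts from the reactant at its lowest located minimum; the geometries come from B3LYP-D3(BJ)/def2-SVP for both levels; the kind of energy and the medium stay the same throughout: electronic energy, in the gas phase.

At M06-2X/def2-TZVP the calculation gives 31.4 kcal/mol for the trimethylsilyl member and 26.3 kcal/mol for the 2-pyridyl member; the 2-pyridyl member's is the lower by 5.1 kcal/mol.

The trimethylsilyl member's barrier stands at 28.3 kcal/mol and the 2-pyridyl member's at 23.7 kcal/mol at ωB97M-V/def2-TZVP: the two lie 4.6 kcal/mol apart, and the 2-pyridyl member has the lower barrier.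

The barriers move by -3.1 kcal/mol for the trimethylsilyl member and by -2.6 kcal/mol for the 2-pyridyl member between M06-2X/def2-TZVP and ωB97M-V/def2-TZVP; the 2-pyridyl member's barrier less the trimethylsilyl member's makes a gap of -5.1 kcal/mol before the change and of -4.6 kcal/mol after, a move of 0.5 kcal/mol.

Across 368 counted pairs of 264 reactions in this class, barriers move by 2.6 kcal/mol in the median, gaps by 0.2 kcal/mol, each taken without its sign; in eight of ten pairs the gap moves by 0.4 kcal/mol at most; of the 296 pairs whose gap is called at M06-2X/def2-TZVP, the order at ωB97M-V/def2-TZVP is the same in 288, the reverse in none and too close to call in 8; the count takes in this pair too.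

Should a further pair of this class come up, carry the gap over from M06-2X/def2-TZVP to ωB97M-V/def2-TZVP unchanged and allow 0.4 kcal/mol, which covers eight cases of ten; a single barrier is another matter: its median move, 2.6 kcal/mol, is at least twice the gap's, 0.2 kcal/mol; these numbers leave aside how near either level comes to the truth.

Worked on this pair: a move of 0.5 kcal/mol, beyond the allowance of 0.4 kcal/mol; and the order stands: the lower barrier is the 2-pyridyl member's at M06-2X/def2-TZVP and at ωB97M-V/def2-TZVP.

How often such an estimate holds was counted on some computed cases of the class; for further cases it may hold less often.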